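Which ring of atoms carries the change in `CC(C)/[CH:1]=[S+:8]/[O-:5].C[C:6]#[CH:9]>>CC(C)[C@@H:1]1[S:8][O:5][CH:9]=[C:6]1C`? At the saddle point the reacting atoms form a ring of five: C1, S8 and O5 from one molecule, C6 and C9 from the other.

What does each molecule bring to that ring? The left-hand molecule holds a chain of three atoms, C1, S8 and O5. C1 carries an isopropyl group and one hydrogen, and it is drawn with a double bond to S8. S8 bears a formal positive charge, O5 bears a formal negative charge, and a single bond joins them. The right-hand molecule is propyne: C6 carries the methyl group, C9 carries the terminal hydrogen, and a triple bond joins them.

Which bonds have to change? The two ends of the chain, C1 and O5, find new partners. C1 bonds to the methyl-bearing carbon C6, and O5 bonds to the terminal carbon C9. C1-C6 forms and O5-C9 forms. C1-S8 drops to a single bond, and C6-C9 drops to a double bond. S8-O5 is drawn as a single bond on both sides.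

What stands at the far end of the step? The product is one neutral five-membered ring, running from C1 through S8, O5, C9 and C6 and back to C1. Its one double bond lies between C6 and C9, with the methyl group on C6 and a hydrogen on C9. The formal charges on S8 and O5 are gone from the drawing. C1 now holds four different groups, namely the isopropyl group, a hydrogen, S8 and C6, and the product is drawn as one configuration at that carbon. Two molecules have become one, and every atom of both stays in it.

How high is the barrier to this ring closure?

No structure was relaxed in a solvent: each number there rests on single points at the gas-phase geometries and is set against the gas phase; energies are electronic, at B3LYP-D3(BJ)/def2-SVP, the barrier counted from the complex of the two partners; 0.5 kcal/mol or less counts as about the same. The calculation gives this step a barrier of 20.2 kcal/mol in the gas phase.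

For acetonitrile, the conductor-like model raises the barrier by 0.9 kcal/mol; SMD raises it by 0.7 kcal/mol. The saddle point behind these numbers holds C1, S8, O5, C9 and C6 in its ring. For toluene, the conductor-like model raises the barrier by 0.5 kcal/mol; SMD raises it by 0.5 kcal/mol: both count as about the same as in the gas phase. The isopropyl group on C1 and the methyl group on C6 stand outside that ring. Acetonitrile and toluene leave the barrier about where the other does, 0.4 kcal/mol apart, both in the conductor-like model.

What happens to the charges on the way up? The charges are IAO charges. The labelled atoms are C1, S8 and O5 of the chain and C6 and C9 of propyne; at them C1-C6 and O5-C9 form, C1-S8 drops to a single bond and C6-C9 drops to a double bond. The labelled atoms bear 0.49 e less charge, whatever its sign, at the transition state than at the reactant end of the path. Of every 100 steps computed alike whose labelled atoms bear over 0.10 e less charge, signs aside, at the transition state, acetonitrile in the conductor-like model lowers the barrier in 31, leaves it about the same in 35 and raises it in 34: this step is one of the 34 with the higher barrier; in SMD acetonitrile raises this step's barrier. The def2-SVP basis is too small for the bonds of oxidised sulfur. B3LYP-D3(BJ)/def2-SVP puts this step's gas-phase barrier too low: on the same geometries ωB97M-V/def2-TZVP gives 27.6 kcal/mol.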